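Which groups sit on or next to the reacting atoms? The step is drawn as `c1cc[c:8]([N+:7]#[C-:5])c(C2CCCC2)c1>>c1cc[c:8]([C:5]#[N:7])c(C2CCCC2)c1`. As drawn, from left to right, this step is a rearrangement of an isocyanide to a nitrile.

What does C8 carry? C8 is a carbon of a benzene ring, and in the reactant it bears the isocyanide group through N7. One ring neighbour of C8 carries a cyclopentyl group, and the other carries a hydrogen. The cyclopentyl group is a saturated ring of five carbons, joined to the benzene ring through one of them. The benzene ring has six carbons, and its two substituents stand on adjacent carbons.

How is the isocyanide group built? N7 stands between C8 and C5 and is joined to C5 by a triple bond. N7 carries a formal positive charge, and C5 carries a formal negative charge. C5 is the end of the group and bears no other atom. Three atoms therefore take part in the change, C8, N7 and C5, and none of them bears a hydrogen as drawn.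

Which bonds must change? Reactant and product hold the same atoms, so the change lies in their connections. C8-N7 breaks and C8-C5 forms: one bond breaks and one bond forms. A carbon-nitrogen triple bond is drawn on both sides of the arrow.

What is new in the product? C8 now bears the cyano group through C5, N7 is the end of that group, and the structure carries no formal charges.

The geometries come from B3LYP-D3(BJ)/def2-SVP; the barriers, electronic energies in the gas phase, count from the reactant at its lowest located minimum. This step's barrier is 41.8 kcal/mol at B3LYP/def2-SVP and 41.9 kcal/mol at B3LYP-D3(BJ)/def2-SVP: it moves by +0.1 kcal/mol. In its class, 192 steps computed alike, the same change comes to +0.2 kcal/mol in the median and to between -0.1 kcal/mol and +0.4 kcal/mol in eight of ten: this step lies inside that span. The class's median move, +0.2 kcal/mol, is small: what counts on a next step of this class computed alike is the allowance: the barrier at B3LYP/def2-SVP with the median added came within 0.3 kcal/mol of the barrier at B3LYP-D3(BJ)/def2-SVP in eight of ten or more of these steps. Held against this step: the sum, 42.0 kcal/mol, lies 0.1 kcal/mol from the barrier at B3LYP-D3(BJ)/def2-SVP, 41.9 kcal/mol: inside the allowance.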